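`CN(C)c1ccc([S@:7]([CH2:6][CH:2]=[CH2:4])=[O:9])cc1`

Sulfur S7 carries three groups as drawn: the oxygen O9, the allyl chain through its methylene end C6, and a benzene ring with a dimethylamino group para to the sulfur. C6 is joined to C2, and C2 is joined by the double bond to the end carbon C4. Written out with labels, the step runs `CN(C)c1ccc([S@:7]([CH2:6][CH:2]=[CH2:4])=[O:9])cc1>>CN(C)c1ccc([S:7][O:9][CH2:4][CH:2]=[CH2:6])cc1`. The C6-S7 bond breaks and the new C4-O9 bond forms, while the aryl ring stays on sulfur. C2-C6 rises to a double bond, C4-C2 drops to a single bond, and S7-O9 drops to a single bond. At the transition state the reacting atoms form a ring of five atoms.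

The step drawn here, read from left to right, is a [2,3]-sigmatropic rearrangement of an allylic sulfoxide or selenoxide (the Mislow-Evans type).

The forecaster reasoned that the sulfur-carbon bond to be lost was weak and that the oxygen-carbon bond to be made was strong. It thought this trade would keep the barrier below the cost of simply pulling the bond apart. The forecaster also expected the dimethylamino ring to favour the reactant over the transition state, which should push the barrier up somewhat. The forecaster pictured the polarised sulfur-oxygen bond of the sulfoxide as supported by the nitrogen lone pair of that ring. It judged that the ring would offer the divalent sulfur of the sulfenate ester little such help. It therefore expected the rearrangement to be uphill in electronic energy, with the sulfoxide as the lower minimum.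

How high is the climb from the sulfoxide? Unless something else is named, an energy here is an electronic energy at ωB97M-V/def2-TZVP on geometries from B3LYP-D3(BJ)/def2-SVP in the gas phase and a barrier is counted from the reactant at its lowest located minimum. Here the calculation gives a 25.9 kcal/mol barrier at ωB97M-V/def2-TZVP//B3LYP-D3(BJ)/def2-SVP in the gas phase, in electronic energy, above the reactant at its lowest located minimum. The blind forecast of 24.0 kcal/mol for the barrier in electronic energy above the reactant at its lowest located minimum at ωB97M-V/def2-TZVP//B3LYP-D3(BJ)/def2-SVP in the gas phase was 1.9 kcal/mol too low, which counts as a hit.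

The same structures can be scored by other methods. One set of structures, the saddle point and the minima on both sides as optimised at B3LYP-D3(BJ)/def2-SVP, gives a barrier in electronic energy above the reactant at its lowest located minimum in the gas phase of 12.9 kcal/mol at B3LYP-D3(BJ)/def2-SVP, 14.7 kcal/mol at B3LYP-D3(BJ)/6-31G(d), 19.1 kcal/mol at B3LYP-D3(BJ)/def2-TZVP, 20.8 kcal/mol at M06-2X/6-311+G(d,p) and 25.9 kcal/mol at ωB97M-V/def2-TZVP. Taking the shifts one at a time, with B3LYP-D3(BJ)/def2-SVP as the reference, B3LYP-D3(BJ)/6-31G(d)//B3LYP-D3(BJ)/def2-SVP gives a barrier, counted from the reactant at its lowest located minimum, that is 1.8 kcal/mol higher, in electronic energy in the gas phase. Then, with B3LYP-D3(BJ)/def2-SVP as the reference, B3LYP-D3(BJ)/def2-TZVP//B3LYP-D3(BJ)/def2-SVP gives a barrier, counted from the reactant at its lowest located minimum, that is 6.2 kcal/mol higher, in electronic energy in the gas phase. And with B3LYP-D3(BJ)/def2-SVP as the reference, M06-2X/6-311+G(d,p)//B3LYP-D3(BJ)/def2-SVP gives a barrier, counted from the reactant at its lowest located minimum, that is 7.9 kcal/mol higher, in electronic energy in the gas phase.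

Turning to solvent, at B3LYP-D3(BJ)/def2-SVP, in electronic energy, a conductor-like polarizable continuum model of acetonitrile in place of the gas phase raises the barrier, counted from the reactant at its lowest located minimum, by 2.8 kcal/mol. With the other model of that solvent, at B3LYP-D3(BJ)/def2-SVP, in electronic energy, the SMD (solvation model based on density) continuum model of acetonitrile in place of the gas phase raises the barrier, counted from the reactant at its lowest located minimum, by 2.0 kcal/mol. For the second solvent, at B3LYP-D3(BJ)/def2-SVP, in electronic energy, a conductor-like polarizable continuum model of toluene in place of the gas phase raises the barrier, counted from the reactant at its lowest located minimum, by 1.5 kcal/mol. In its other model, at B3LYP-D3(BJ)/def2-SVP, in electronic energy, the SMD (solvation model based on density) continuum model of toluene in place of the gas phase moves the barrier, counted from the reactant at its lowest located minimum, by 0.8 kcal/mol: the two values count as about the same.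

Where does the step lead? The path ends with a -0.5 kcal/mol reaction energy at ωB97M-V/def2-TZVP//B3LYP-D3(BJ)/def2-SVP in the gas phase, in electronic energy, between the minima at the two ends of the path. The same path shows a -10.4 kcal/mol reaction energy at B3LYP-D3(BJ)/def2-SVP in the gas phase, in electronic energy, between the minima at the two ends of the path. The step also has a 0.5 kcal/mol reaction energy at ωB97M-V/def2-TZVP//B3LYP-D3(BJ)/def2-SVP in the gas phase, in electronic energy, between the reactant and the product, each at its lowest located minimum. The blind forecast of 7.0 kcal/mol for the reaction energy in electronic energy between the reactant and the product, each at its lowest located minimum at ωB97M-V/def2-TZVP//B3LYP-D3(BJ)/def2-SVP in the gas phase was 6.5 kcal/mol too high. In solution an allylic sulfoxide is as a rule more stable than its sulfenate, so that rearrangement usually runs slightly uphill.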